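Notes to self on `CCC/[CH:4]=[CH:8]\[CH2:1][O:2][CH:7]=[CH2:9]>>CCC[C@@H:4]([CH2:9][CH:7]=[O:2])[CH:8]=[CH2:1]`. Start with what sits where in `CCC/[CH:4]=[CH:8]\[CH2:1][O:2][CH:7]=[CH2:9]`. O2 is the hinge: on one side it carries the vinyl group C7, C9, on the other the methylene C1. C1 is joined to C8, and C8 is double-bonded to C4, which bears the propyl chain. C9 is an open methylene end. C4 is the only reacting carbon with an alkyl group on it.

Bond bookkeeping against the product `CCC[C@@H:4]([CH2:9][CH:7]=[O:2])[CH:8]=[CH2:1]`: C9-C4 forms and O2-C1 breaks. C7-O2 rises to a double bond, giving the aldehyde group. C1-C8 rises to a double bond, giving the terminal vinyl group. C9-C7 drops to a single bond, and C8-C4 drops to a single bond. C4 ends up as a stereocentre holding the propyl chain, the vinyl group and the methylene C9.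

At the saddle point the reacting atoms form a ring of six atoms, and the calculation has it in a boat shape. Saddle point and the minima on both sides were optimised at B3LYP-D3(BJ)/def2-SVP in the gas phase; every other level is a single point on those geometries.

Questions for later use. How high is the barrier at the geometry's own level? What does each of the other levels give for it? Which way, and by how much, does each differ from the geometry's own level?

Convention, said once: unless something else is named, an energy here is an electronic energy at B3LYP-D3(BJ)/def2-SVP in the gas phase, and a barrier is counted from the reactant at its lowest located minimum.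

To start, the optimised structures lead to a barrier in electronic energy above the reactant at its lowest located minimum at B3LYP-D3(BJ)/def2-SVP in the gas phase that comes to 33.2 kcal/mol. On the same geometries comes a barrier in electronic energy above the reactant at its lowest located minimum at B3LYP/def2-SVP//B3LYP-D3(BJ)/def2-SVP in the gas phase that comes to 36.1 kcal/mol. After that I get a barrier in electronic energy above the reactant at its lowest located minimum at B3LYP/6-31G(d)//B3LYP-D3(BJ)/def2-SVP in the gas phase that comes to 34.5 kcal/mol. The remaining entry is a barrier in electronic energy above the reactant at its lowest located minimum at B3LYP-D3(BJ)/def2-TZVP//B3LYP-D3(BJ)/def2-SVP in the gas phase that comes to 31.4 kcal/mol.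

Reaction energies, same order. Between `C=COC/C=C\CCC` and `C=C[C@H](CC=O)CCC` the calculation finds a reaction energy of -14.6 kcal/mol in electronic energy between the separate, relaxed molecules of the two sides at B3LYP-D3(BJ)/def2-SVP in the gas phase. Next comes a reaction energy of -14.2 kcal/mol in electronic energy between the separate, relaxed molecules of the two sides at B3LYP/def2-SVP//B3LYP-D3(BJ)/def2-SVP in the gas phase. Then there is a reaction energy of -15.2 kcal/mol in electronic energy between the separate, relaxed molecules of the two sides at B3LYP/6-31G(d)//B3LYP-D3(BJ)/def2-SVP in the gas phase. The list closes with a reaction energy of -15.1 kcal/mol in electronic energy between the separate, relaxed molecules of the two sides at B3LYP-D3(BJ)/def2-TZVP//B3LYP-D3(BJ)/def2-SVP in the gas phase.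

Now the shifts of the barrier, same order again. Set against B3LYP-D3(BJ)/def2-SVP, B3LYP/def2-SVP//B3LYP-D3(BJ)/def2-SVP raises the barrier, counted from the reactant at its lowest located minimum, by 2.9 kcal/mol, both in electronic energy in the gas phase. Set against B3LYP-D3(BJ)/def2-SVP, B3LYP/6-31G(d)//B3LYP-D3(BJ)/def2-SVP raises the barrier, counted from the reactant at its lowest located minimum, by 1.3 kcal/mol, both in electronic energy in the gas phase. Set against B3LYP-D3(BJ)/def2-SVP, B3LYP-D3(BJ)/def2-TZVP//B3LYP-D3(BJ)/def2-SVP lowers the barrier, counted from the reactant at its lowest located minimum, by 1.9 kcal/mol, both in electronic energy in the gas phase.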